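In the labelled reaction `COC(OC)c1cccc[c:3]1[O:2][C:8](C)=[S:5]>>COC(OC)c1cccc[c:3]1[S:5][C:8](C)=[O:2]`, the ring carbon C3 carries O2, and the ring carbon beside it carries a dimethoxymethyl group, a carbon with two methoxy groups and one hydrogen. O2 joins the ring to C8. C8 bears a methyl group and a double bond to S5, and S5 is bonded to C8 alone. On the right-hand side the same atoms stand in another order: S5 now joins the ring to C8, and O2 is the terminal atom, doubly bonded to C8. The methyl group stays on C8, and the dimethoxymethyl group stays on its ring carbon. The step drawn here, read from left to right, is a 1,3 shift of an aryl group from oxygen to sulfur in O-aryl thiono compounds. Reading the two sides against each other, C3-S5 forms and C3-O2 breaks. O2-C8 rises to a double bond, and C8-S5 drops to a single bond.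

How high is the saddle point that lies between these two structures? How does that height shift from one kind of energy to another? And where does the product lie relative to the reactant?

For these questions, energies are given in electronic energy at ωB97M-V/def2-TZVP//B3LYP-D3(BJ)/def2-SVP in the gas phase and a barrier is counted from the reactant at its lowest located minimum, unless something else is named. The passage from reactant to product has to cross a 42.6 kcal/mol barrier at ωB97M-V/def2-TZVP//B3LYP-D3(BJ)/def2-SVP in the gas phase, in electronic energy, above the reactant at its lowest located minimum. Every kind of energy that comes below refers to this same saddle point and this same reactant minimum. Zero-point energy is the vibrational energy that a molecule keeps even in its lowest vibrational state. With that term included, the step faces a 40.8 kcal/mol barrier at ωB97M-V/def2-TZVP//B3LYP-D3(BJ)/def2-SVP in the gas phase, in electronic energy with zero-point energy, above the reactant at its lowest located minimum. Next in the sequence stands a 40.8 kcal/mol barrier at ωB97M-V/def2-TZVP//B3LYP-D3(BJ)/def2-SVP in the gas phase, in enthalpy, above the reactant at its lowest located minimum. Free energy comes after that. The saddle point then carries a 41.3 kcal/mol barrier at ωB97M-V/def2-TZVP//B3LYP-D3(BJ)/def2-SVP in the gas phase, in free energy (harmonic, 1 atm), above the reactant at its lowest located minimum. The treatment of the low modes is a choice inside free energy. The other treatment yields a 40.9 kcal/mol barrier at ωB97M-V/def2-TZVP//B3LYP-D3(BJ)/def2-SVP in the gas phase, in free energy (low modes after Grimme, 1 atm), above the reactant at its lowest located minimum. The standard state is a further choice. Changing it gives a 41.3 kcal/mol barrier at ωB97M-V/def2-TZVP//B3LYP-D3(BJ)/def2-SVP in the gas phase, in free energy (harmonic, 1 M), above the reactant at its lowest located minimum and a 40.9 kcal/mol barrier at ωB97M-V/def2-TZVP//B3LYP-D3(BJ)/def2-SVP in the gas phase, in free energy (low modes after Grimme, 1 M), above the reactant at its lowest located minimum.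

The remaining question concerns the other end of the path. The step shows a -13.0 kcal/mol reaction energy at ωB97M-V/def2-TZVP//B3LYP-D3(BJ)/def2-SVP in the gas phase, in electronic energy, between the minima at the two ends of the path. The reaction shows a -11.6 kcal/mol reaction energy at B3LYP-D3(BJ)/def2-SVP in the gas phase, in electronic energy, between the minima at the two ends of the path.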